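What is the barrier of the step `C/[CH:1]=[N+:5](/C)[O-:9].c1coc([C:7]#[CH:8])c1>>C[C@@H:1]1[N:5](C)[O:9][C:7](c2ccco2)=[CH:8]1`, and what value does it take in each kind of energy?

As drawn, C1 of the nitrone carries a methyl group and one hydrogen, N5 carries a methyl group and the positive formal charge, and O9 carries the negative formal charge. On the alkyne, C7 carries the furan ring through the ring carbon next to the ring oxygen, and C8 is the terminal carbon with one hydrogen.

As drawn, from left to right, this step is a 1,3-dipolar cycloaddition of a nitrone to an alkyne.

C1-C8 and O9-C7 are the bonds that form. C1-N5 drops to a single bond, and the triple bond C8-C7 becomes a double bond. The product ring has five atoms: C1, N5, O9, C7 and C8.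

The forecaster reasoned that the nitrone is a relatively soft dipole and that the alkyne pi system is accessible. It judged the furyl alkyne and the alkyl nitrone not to be a strongly polarized pair, and it based its estimate of the barrier on these points. The reaction energy should be negative, since two new bonds would replace one alkyne pi bond and one weaker carbon-nitrogen pi bond. The forecaster expected a further gain from discharging the dipole.

The answer needs a convention for its energies: unless something else is named, an energy here is an electronic energy at ωB97M-V/def2-TZVP on geometries from B3LYP-D3(BJ)/def2-SVP in the gas phase and a barrier is counted from the separated molecules. The starting value is the bare electronic energy, where the calculation gives a 14.6 kcal/mol barrier above the separated molecules, in electronic energy at ωB97M-V/def2-TZVP//B3LYP-D3(BJ)/def2-SVP in the gas phase. The blind forecast of 17.0 kcal/mol for the barrier in electronic energy above the separated molecules at ωB97M-V/def2-TZVP//B3LYP-D3(BJ)/def2-SVP in the gas phase came out 2.4 kcal/mol too high.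

The first correction is zero-point energy, which brings a 15.6 kcal/mol barrier above the separated molecules, in electronic energy with zero-point energy at ωB97M-V/def2-TZVP//B3LYP-D3(BJ)/def2-SVP in the gas phase.

The enthalpy of activation is the difference in enthalpy between the saddle point and the separated molecules, which includes zero-point and thermal energy and the pressure-volume term. This kind of energy yields a 15.1 kcal/mol barrier above the separated molecules, in enthalpy at ωB97M-V/def2-TZVP//B3LYP-D3(BJ)/def2-SVP in the gas phase.

Free energy comes next, and the saddle point shows a 27.8 kcal/mol barrier above the separated molecules, in free energy (harmonic, 1 atm) at ωB97M-V/def2-TZVP//B3LYP-D3(BJ)/def2-SVP in the gas phase. Treating the low modes after Grimme leads to a 28.8 kcal/mol barrier above the separated molecules, in free energy (low modes after Grimme, 1 atm) at ωB97M-V/def2-TZVP//B3LYP-D3(BJ)/def2-SVP in the gas phase. A change of standard state, with harmonic modes, leads to a 25.9 kcal/mol barrier above the separated molecules, in free energy (harmonic, 1 M) at ωB97M-V/def2-TZVP//B3LYP-D3(BJ)/def2-SVP in the gas phase. With both treatments in place, the step has a 26.9 kcal/mol barrier above the separated molecules, in free energy (low modes after Grimme, 1 M) at ωB97M-V/def2-TZVP//B3LYP-D3(BJ)/def2-SVP in the gas phase.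

The last question is where the step leads. The path ends with a reaction energy of -42.4 kcal/mol between the minima at the two ends of the path, in electronic energy at ωB97M-V/def2-TZVP//B3LYP-D3(BJ)/def2-SVP in the gas phase. The geometry method itself yields a reaction energy of -38.6 kcal/mol between the minima at the two ends of the path, in electronic energy at B3LYP-D3(BJ)/def2-SVP in the gas phase. The two sides show a reaction energy of -48.8 kcal/mol between the separate, relaxed molecules of the two sides, in electronic energy at ωB97M-V/def2-TZVP//B3LYP-D3(BJ)/def2-SVP in the gas phase. The blind forecast of -42.0 kcal/mol for the reaction energy in electronic energy between the separate, relaxed molecules of the two sides at ωB97M-V/def2-TZVP//B3LYP-D3(BJ)/def2-SVP in the gas phase came out 6.8 kcal/mol too high.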